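Question: how far can the median barrier of a reaction class stand in for the barrier of one of its members, and how is this judged for the rearrangement treated below?

The answer starts from the drawings. The reactant is `C[NH:6][C:5](C)(C)[CH2:3][O:8]O` and the product is `C[NH:6][CH2:3][C:5](C)(C)[O:8]O`. In the reactant, the nitrogen N6 sits on C5, the carbon that carries two methyl groups, and the hydroperoxide oxygen O8 sits on the methylene carbon C3. In the product the two substituents have changed places. C3-N6 forms and C5-O8 forms. C3-O8 breaks and C5-N6 breaks. C3 and C5 stay bonded to one another throughout, so the four reacting atoms close a ring of four atoms at the transition state.

What makes this reaction one of a class, and over which reactions are the statistics counted?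

The members of the class share this much: C3-N6 and C5-O8 form, and C3-O8 and C5-N6 break, from one reactant molecule, in the RGD1 data set, computed anew at B3LYP-D3(BJ)/def2-SVP. Nothing else is shared by rule. The numbers of the class are counted over the 52 reactions of this class from the RGD1 data set that we have computed anew, each with a path of our own that joins its two ends.

The geometry comes next, beginning with the two breaking bonds. Among the saddle points of the class there is a median C3-O8 length of 2.32 Å at the transition states of the class, along with a 90th-percentile C3-O8 length of 2.44 Å. For the carbon-nitrogen bond that opens, the statistics include a 10th-percentile C5-N6 length of 1.59 Å.

How well do such numbers carry over to this one saddle point? For the new carbon-nitrogen bond, the class card's estimate of 1.69 Å for C3-N6 at the transition state, made without this reaction, came out 0.12 Å too long. For the new carbon-oxygen bond, the class card's estimate of 2.27 Å for C5-O8 at the transition state, made without this reaction, came out 0.19 Å too short. On the side of the breaking bonds, the class card's estimate of 2.32 Å for C3-O8 at the transition state, made without this reaction, came out exactly right, and the class card's estimate of 1.68 Å for C5-N6 at the transition state, made without this reaction, came out 0.02 Å too short. The optimised saddle point itself has C3-N6 at 1.57 Å and C5-O8 at 2.46 Å and C3-O8 at 2.32 Å and C5-N6 at 1.70 Å at the transition state. Of the two contacts of the oxygen, C5-O8 at the transition state, 2.46 Å, is longer than C3-O8, 2.32 Å.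

How far has each bond changed at that point? To fix the term, by bond order is meant the Wiberg bond order in the IAO basis, at B3LYP-D3(BJ)/def2-SVP. On this scale, at the transition state, C5-O8 is less advanced than C3-N6, and at the transition state, C5-N6 is less advanced than C3-N6. For the oxygen, at the transition state, C3-O8 is further along than C5-O8. As to where the saddle point lies along the path, this is a central transition state.

Now the energies, and with them a convention: unless something else is named, an energy here is an electronic energy at ωB97M-V/def2-TZVP on geometries from B3LYP-D3(BJ)/def2-SVP in the gas phase, and a barrier is counted from the minimum at the reactant end of the path. The anchor is a median barrier of the class of 80.5 kcal/mol in electronic energy above the minimum at the reactant end of the path. Toward the bottom of the distribution stands a 10th-percentile barrier of the class of 74.3 kcal/mol. The two ends of the paths are set against one another by a median reaction energy of the class of 0.1 kcal/mol in electronic energy.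

What does the card say for this reaction when this reaction is withheld from it? Here the class card's estimate of 80.6 kcal/mol for the barrier in electronic energy above the minimum at the reactant end of the path at ωB97M-V/def2-TZVP//B3LYP-D3(BJ)/def2-SVP in the gas phase, made without this reaction, came out 9.7 kcal/mol too high. How good is this way of estimating over the counted reactions? The test yields a mean absolute error of 4.8 kcal/mol for the card's own estimate of the barrier in electronic energy (the median of the other members), each member left out in turn.

Last come the values of the case itself. Between its end points the calculation finds a reaction energy of -3.5 kcal/mol in electronic energy between the minima at the two ends of the path at ωB97M-V/def2-TZVP//B3LYP-D3(BJ)/def2-SVP in the gas phase. The climb to the four-atom ring comes out as a 70.9 kcal/mol barrier in electronic energy above the minimum at the reactant end of the path at ωB97M-V/def2-TZVP//B3LYP-D3(BJ)/def2-SVP in the gas phase.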